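`COc1cc(-c2cc3c([NH:3][C@H]4C[CH2:5][N:1]([C:2](=[O:4])[CH:7](C)[CH3:6])[CH2:8]4)ncnc3s2)cnc1OC`

The part that moves is the bond C2-N1, which joins the carbonyl carbon of an isobutyryl group to the nitrogen of a pyrrolidine ring. Here is the whole molecule: `COc1cc(-c2cc3c([NH:3][C@H]4C[CH2:5][N:1]([C:2](=[O:4])[CH:7](C)[CH3:6])[CH2:8]4)ncnc3s2)cnc1OC`. No bond forms or breaks: this is a turn about the carbon-nitrogen bond in a tertiary amide. On the carbonyl side of that bond sit O4 and C7, the methine carbon that carries the methyl C6 and a second, unlabelled methyl. OrbMol v2 (a neural network potential) gave energies and geometries. On the ring side sit C5 and C8, the two methylene carbons bonded to N1. C8 is bonded to the ring carbon that bears the amine nitrogen, and that nitrogen carries H3 and the thienopyrimidine. The thiophene part of that fused system holds a pyridine with two methoxy groups, out at the far end of the molecule.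

The drawing leaves several things open. Which ring carbon keeps O4 company at each end of the turn? Does N1 keep its shape on the way? Does C2-N1 stay the same length at the top? Does H3 come near O4 as the carbonyl swings past? Does the isopropyl end stay still? How much does the climb cost, and does either end sit lower?

Take the torsions first. The side of O4 is held by C8 at the outset and by C5 at the finish. The torsion O4-C2-N1-C5 goes from about 160° at the outset to 58° at the top and to about 5° at the finish. The dihedral angle O4-C2-N1-C8 runs from about 10° through -64° at the top to about 180°. At the top C8 and C5 straddle the carbonyl plane and lean toward O4. Now the nitrogen and the bonds at C2. The angle sum at N1 goes from 354° at the outset to about 335° at the top and to 360° at the finish. C2-N1 measures 1.44 Å at the top, against 1.37 Å at the outset and 1.36 Å at the finish. C2-O4 moves from 1.22 Å at the outset to 1.21 Å at the top and to 1.22 Å at the finish. At the outset C2-C7 is 1.52 Å, at the top 1.51 Å, at the finish 1.52 Å. Then the amine hydrogen on the ring. The distance H3···O4 is 3.0 Å at the outset, 2.1 Å at the top and 4.2 Å at the finish. OrbMol v2 stands in for ωB97M-V with def2-TZVPD. The isopropyl end takes part too. C2-C7 turns as well on the way: the dihedral angle N1-C2-C7-C6 moves from about 160° through -60° at the top to about 80°.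

Last come the energies. Values are gas-phase electronic energy, measured from the first minimum. The turn costs a 12.5 kcal/mol barrier. The barrier rests on a single starting conformer. End minus start is 0.0 kcal/mol, too little to call one the lower. Just one of the two ways over the top was calculated.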